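Let us start from the groups on the reacting atoms in `Fc1ccc([N:3]=[N+:8]=[N-:9])cc1.OC[C:2]#[CH:1]>>OC[c:2]1[n:9][n:8][n:3](-c2ccc(F)cc2)[cH:1]1`. N3 carries the para-fluorophenyl ring, N8 stands between N3 and N9, and N9 is the bare end of the azide. On the alkyne, C2 carries the hydroxymethyl group and C1 carries a hydrogen. Two bonds form, N3-C1 and N9-C2, and the product has a ring of five atoms.

As drawn, from left to right, this step is a 1,3-dipolar cycloaddition of an azide to an alkyne.

Before we look at any number, let us retell what a forecaster made of these structures. The forecaster reasoned that the hydroxymethyl group on C2 would do little for the frontier-orbital gap. The forecaster judged that bending the azide would be the main cost of the climb. The forecaster thought that the para-fluorophenyl group on N3 would add slightly to that cost. For the overall change, the forecaster reasoned that two pi bonds would be traded for two sigma bonds. It expected that trade, with an energy-rich azide going into a new ring, to release energy.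

Now we need a convention: here the level is ωB97M-V/def2-TZVP//B3LYP-D3(BJ)/def2-SVP in the gas phase, energies are told in electronic energy and a barrier is measured from the separated molecules, save where something else is named. The calculation finds a barrier of 18.6 kcal/mol in electronic energy above the separated molecules at ωB97M-V/def2-TZVP//B3LYP-D3(BJ)/def2-SVP in the gas phase. The blind forecast of 25.0 kcal/mol for the barrier in electronic energy above the separated molecules at ωB97M-V/def2-TZVP//B3LYP-D3(BJ)/def2-SVP in the gas phase came out 6.4 kcal/mol too high.

Let us go through the kinds of energy for this one saddle point. With zero-point energy included, we have a barrier of 19.5 kcal/mol in electronic energy with zero-point energy above the separated molecules at ωB97M-V/def2-TZVP//B3LYP-D3(BJ)/def2-SVP in the gas phase. Moving to enthalpy, we write a barrier of 19.1 kcal/mol in enthalpy above the separated molecules at ωB97M-V/def2-TZVP//B3LYP-D3(BJ)/def2-SVP in the gas phase.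

Next comes the quantity that goes into a rate constant, the difference between the transition state and the reactants at a given temperature and standard state.

Our harmonic entry is a barrier of 31.3 kcal/mol in free energy (harmonic, 1 atm) above the separated molecules at ωB97M-V/def2-TZVP//B3LYP-D3(BJ)/def2-SVP in the gas phase. Changing the standard state, we get a barrier of 29.4 kcal/mol in free energy (harmonic, 1 M) above the separated molecules at ωB97M-V/def2-TZVP//B3LYP-D3(BJ)/def2-SVP in the gas phase. Treating the low modes differently, we find a barrier of 32.4 kcal/mol in free energy (low modes after Grimme, 1 atm) above the separated molecules at ωB97M-V/def2-TZVP//B3LYP-D3(BJ)/def2-SVP in the gas phase. Both changes at once leave us with a barrier of 30.5 kcal/mol in free energy (low modes after Grimme, 1 M) above the separated molecules at ωB97M-V/def2-TZVP//B3LYP-D3(BJ)/def2-SVP in the gas phase.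

Now we keep the geometries and change the level.

Level after level on the same structures (the saddle point and the minima on both sides, from B3LYP-D3(BJ)/def2-SVP), the barrier in electronic energy above the separated molecules in the gas phase reads 12.0 kcal/mol at B3LYP-D3(BJ)/def2-SVP, 16.0 kcal/mol at B3LYP/6-31G(d), 16.2 kcal/mol at M06-2X/6-31G(d), 16.6 kcal/mol at ωB97X-D/def2-SVP and 18.6 kcal/mol at ωB97M-V/def2-TZVP. Line by line on the board, with B3LYP-D3(BJ)/def2-SVP as the reference, B3LYP/6-31G(d)//B3LYP-D3(BJ)/def2-SVP gives a barrier, counted from the separated molecules, that is 4.0 kcal/mol higher, in electronic energy in the gas phase. Beside it, with B3LYP-D3(BJ)/def2-SVP as the reference, M06-2X/6-31G(d)//B3LYP-D3(BJ)/def2-SVP gives a barrier, counted from the separated molecules, that is 4.2 kcal/mol higher, in electronic energy in the gas phase. And beside that, with B3LYP-D3(BJ)/def2-SVP as the reference, ωB97X-D/def2-SVP//B3LYP-D3(BJ)/def2-SVP gives a barrier, counted from the separated molecules, that is 4.6 kcal/mol higher, in electronic energy in the gas phase.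

That leaves the place where the step leads. We write a reaction energy that comes to -68.9 kcal/mol in electronic energy between the minima at the two ends of the path at ωB97M-V/def2-TZVP//B3LYP-D3(BJ)/def2-SVP in the gas phase. We add a reaction energy that comes to -65.9 kcal/mol in electronic energy between the minima at the two ends of the path at B3LYP-D3(BJ)/def2-SVP in the gas phase. We also note a reaction energy that comes to -73.6 kcal/mol in electronic energy between the separate, relaxed molecules of the two sides at ωB97M-V/def2-TZVP//B3LYP-D3(BJ)/def2-SVP in the gas phase. The blind forecast of -62.0 kcal/mol for the reaction energy in electronic energy between the separate, relaxed molecules of the two sides at ωB97M-V/def2-TZVP//B3LYP-D3(BJ)/def2-SVP in the gas phase came out 11.6 kcal/mol too high.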